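`CO[C@@H]1[C@@H](C)[C@:8]2(C)[N:7]=[CH:4][C@H:1]1[N:9]=[N:2]2`

The reacting atoms can be read off the drawing group by group. C8 is a bridgehead carbon with a methyl group on it. Its other bonds run to the nitrogen N7, to the nitrogen N2 and to a ring carbon that carries a second methyl group. C1 is the other bridgehead. It bears one hydrogen, and it is bonded to the nitrogen N9, to C4 and to the ring carbon that carries the methoxy group. The methoxy-bearing carbon and the methyl-bearing carbon are bonded to each other and form one link between the bridgeheads. N7 and C4 form a second link, with a double bond between them and one hydrogen on C4. N2 and N9 form the third link, again with a double bond between them. C1 and C8 are thus held by three links of two atoms each.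

The reaction as drawn is `CO[C@@H]1[C@@H](C)[C@:8]2(C)[N:7]=[CH:4][C@H:1]1[N:9]=[N:2]2>>CO[C@@H]1[C@@H](C)[C:8](C)=[N:7][CH:4]=[CH:1]1.[N:9]#[N:2]`. The step drawn here, read from left to right, is a retro-Diels-Alder loss of dinitrogen from the bicyclic adduct of an azine and an alkene. Comparing the two sides of the arrow, C8-N2 and N9-C1 break, and the pair N2 and N9 leaves as dinitrogen. C8-N7 rises to a double bond, C1-C4 rises to a double bond and C4-N7 drops to a single bond. N2-N9 goes from the double bond of the drawing to the triple bond of dinitrogen. On the right of the arrow, the remaining ring keeps the methoxy group and both methyl groups. By bond order is meant the Wiberg bond order in the IAO basis.

The forecaster reasoned from these structures alone that both bonds to the nitrogen bridge would break in a single event. There would be no intermediate, and the path should pass through one transition state in one stage. The forecaster reasoned that a markedly exothermic step starting from the bridged geometry would have an early transition state. The forecaster expected the two breaking bonds to differ. With a methyl group on C8 and N7 beside it, the new double bond at C8 should be the better stabilised one. C8-N2 would then be the weaker bond. C8-N2 should therefore lengthen ahead of N9-C1, and the forecaster judged that the gap between them would be moderate. The forecaster expected a low barrier for a bicyclic compound losing dinitrogen in this way.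

The path can now be followed from the reactant end. Unless something else is named, an energy here is an electronic energy at B3LYP-D3(BJ)/def2-SVP in the gas phase, and a barrier is counted from the minimum at the reactant end of the path. The two distances to read along it are those of the breaking bonds, C8-N2 and N9-C1. At 4% of the stretch of the path in which the bonds change the electronic energy at B3LYP-D3(BJ)/def2-SVP in the gas phase is 2.3 kcal/mol above the minimum at the reactant end of the path, with C8-N2 at 1.60 Å (bond order 0.83), N9-C1 at 1.60 Å (0.85).

Next comes the top of the climb: where on this stretch does the transition state lie? The transition state comes at 26% of the stretch of the path in which the bonds change. The calculation finds a barrier of 6.9 kcal/mol in electronic energy above the minimum at the reactant end of the path at B3LYP-D3(BJ)/def2-SVP in the gas phase. Right beside it stands a barrier of 10.2 kcal/mol in electronic energy above the minimum at the reactant end of the path at ωB97M-V/def2-TZVP//B3LYP-D3(BJ)/def2-SVP in the gas phase. Now the height. The blind forecast of 25.0 kcal/mol for the barrier in electronic energy above the minimum at the reactant end of the path at B3LYP-D3(BJ)/def2-SVP in the gas phase lies 18.1 kcal/mol over the calculated value. As for the place of the saddle point on the stretch, the blind forecast that the transition state would be early holds: judged by how far the bond changes have come, the transition state is early.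

And how do the two breaking bonds compare there? N9-C1 and C8-N2 are about equally far along at the transition state. Over the whole stretch, C8-N2 is half changed at 33% of the stretch of the path in which the bonds change. In the same terms, N9-C1 is half changed at 33% of that stretch. The blind forecast that C8-N2 would change before N9-C1 along the path does not hold: along the path N9-C1 and C8-N2 change together.

The shape of the whole path remains. The forecast that the path would run in one stage holds: the path runs in one stage.

Beyond the transition state the two bond distances are read once more. At 52% of the stretch of the path in which the bonds change the electronic energy at B3LYP-D3(BJ)/def2-SVP in the gas phase is 2.3 kcal/mol below the minimum at the reactant end of the path, with C8-N2 at 2.08 Å (bond order 0.23), N9-C1 at 2.11 Å (0.24). The point at 52% of that stretch is not the path's end: its energy stands 31.1 kcal/mol above the minimum at the product end of the path. The whole step has a reaction energy in electronic energy between the minima at the two ends of the path at B3LYP-D3(BJ)/def2-SVP in the gas phase that comes to -33.4 kcal/mol.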